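In `O=[c:8]1[o:4][n:2][c:9](-[c:1]2ccccc2Cc2ccccc2)[o:3]1>>O=[C:8]=[O:4].c1ccc(Cc2cccc[c:1]2[N:2]=[C:9]=[O:3])cc1` one bond has to be made, C1-N2, and three have to be broken: C1-C9, N2-O4 and C8-O3. The step drawn here, read from left to right, is a loss of carbon dioxide from a dioxazolone to an isocyanate (the Lossen type).

The reactant `O=[c:8]1[o:4][n:2][c:9](-[c:1]2ccccc2Cc2ccccc2)[o:3]1` carries no formal charge and contains a five-membered ring of two carbons, two oxygens and one nitrogen. The ring is read as C8, O4, N2, C9, O3, with O3 bonded to C8. Besides its two ring oxygens, C8 carries an oxygen outside the ring through a double bond, which makes it a carbonyl carbon. N2 stands between O4 and C9, with a single bond to O4 and a double bond to C9. Outside the ring, C9 bears the aryl carbon C1. C1 belongs to a benzene ring, and the ortho position next to C1 bears a methylene group that links this ring to a second phenyl ring. The product side holds two separate molecules. Carbon dioxide, `O=[C:8]=[O:4]`, is made up of C8, O4 and the carbonyl oxygen of the reactant. O4 stays on C8, and O4-C8 rises to a double bond. The other product, the isocyanate `[O:3]=[C:9]=[N:2][c:1]1ccccc1Cc1ccccc1`, keeps both aromatic rings and the methylene link. The aryl carbon C1 passes from C9 to N2. O3 stays on C9, and C9-O3 rises to a double bond. C9 now stands between N2 and O3, with a double bond to each.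

Reaction energies are differences between the separate, relaxed molecules of the two sides; all energies are electronic energies in the gas phase; one set of geometries, optimised at B3LYP-D3(BJ)/def2-SVP, serves both levels. This step's reaction energy is -42.9 kcal/mol at B3LYP-D3(BJ)/def2-SVP and -38.9 kcal/mol at ωB97M-V/def2-TZVP: a shift of +4.0 kcal/mol. Over 256 counted steps of this class, the same change of level shifts the reaction energy by +3.1 kcal/mol in the median, by +2.8 kcal/mol to +3.5 kcal/mol in eight of ten; this step is among those counted and lies over that span. With a further step of this class in hand, the class's rule gives that step's reaction energy at ωB97M-V/def2-TZVP as the one at B3LYP-D3(BJ)/def2-SVP plus 3.1 kcal/mol, with a margin of 0.4 kcal/mol, that span's farthest reach from its median; that margin is on the change of level alone. Worked on this step, -42.9 kcal/mol plus 3.1 kcal/mol makes -39.8 kcal/mol; at ωB97M-V/def2-TZVP the calculation gives -38.9 kcal/mol, 0.9 kcal/mol away, outside the margin.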